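In `Fc1cccc([C:4]([CH:2]=[CH2:9])=[N+:8]=[N-:3])c1>>Fc1cccc([C:4]2=[CH:2][CH2:9][N:3]=[N:8]2)c1` one bond has to be made, C9-N3, and none has to be broken outright. Along the carbon chain, C2-C4 rises to a double bond and C9-C2 drops to a single bond; next to it, C4-N8 also drops to a single bond. The reactant is built around C4, which bears the fluorinated aryl ring, the vinyl group made of C2 and C9, and the diazo group made of N8 and N3. N8, the nitrogen attached to C4, carries the formal positive charge, and the terminal N3 carries the formal negative charge. Read from the vinyl end, C9, C2, C4, N8 and N3 form an open chain of five atoms, and the two ends of that chain are the atoms that have to meet. Joining C9 to N3 closes the chain on itself, so a five-membered ring results, with the two nitrogens adjacent. In the product as drawn, C9 is the methylene carbon of that ring, bonded to C2 and N3, and N8 remains attached to C4. N8-N3 is drawn as a double bond on both sides of the arrow, so the drawing alone records no change there. The product is drawn neutral, with the formal charges of the reactant gone. C9 carries two hydrogens on both sides of the arrow and C2 carries one, so no hydrogen moves. The aryl ring and its fluorine, meta to the ring carbon that bears C4, take no part in the bond changes. One molecule goes in and one comes out, with every atom retained. The remaining question is how high the saddle point between these two structures lies.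

No structure was relaxed in a solvent: each number there rests on single points at the gas-phase geometries and is set against the gas phase; energies are electronic, at B3LYP-D3(BJ)/def2-SVP, the barrier counted from the minimum at the reactant end of the path; 0.5 kcal/mol or less counts as about the same. The calculation finds a barrier of 23.9 kcal/mol in the gas phase for this ring closure. In acetonitrile the conductor-like model lowers the barrier by 0.5 kcal/mol and SMD lowers it by 1.1 kcal/mol: the first counts as about the same as in the gas phase. In toluene the conductor-like model lowers the barrier by 0.2 kcal/mol and SMD lowers it by 0.7 kcal/mol: the first counts as about the same as in the gas phase. Acetonitrile and toluene leave the barrier about where the other does, 0.3 kcal/mol apart, both in the conductor-like model. The charges are IAO charges. The labelled atoms are C9, C2, C4, N8 and N3, the five atoms of the chain as drawn, where C9-N3 forms, C2-C4 rises to a double bond, C9-C2 and C4-N8 drop to single bonds and N8-N3 stands double in both drawings. Signs aside, the labelled atoms bear 0.26 e less charge at the transition state than at the reactant end of the path. Take 100 steps computed alike whose labelled atoms bear over 0.10 e less charge, signs aside, at the transition state: acetonitrile in the conductor-like model lowers the barrier in 30 of them, leaves it about the same in 35 and raises it in 35; this step is among the 35 with about the same barrier; in SMD acetonitrile lowers this step's barrier.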